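Take the bonds that have to be made in `[N-:6]=[N+:3]=[O:8].c1cncc([C:4]#[CH:2])c1>>c1cncc(-[c:4]2[n:6][n:3][o:8][cH:2]2)c1`: O8-C2 and N6-C4. The step drawn here, read from left to right, is a 1,3-dipolar cycloaddition of nitrous oxide to an alkyne. And which bonds have to be broken? As drawn, none outright. What do you have on the left? Nitrous oxide is a chain of three atoms, N6, N3 and O8, with N3 in the middle, double-bonded to each end; N3 bears a formal positive charge and N6 a formal negative charge. The alkyne is an ethynyl group on a pyridine ring, with its triple bond between C2 and C4. What sits at the two alkyne carbons? C2 carries a hydrogen, and C4 carries the pyridine ring, attached at a ring carbon separated from the ring nitrogen by one carbon. What is new on the right? You find a five-membered ring of C4, N6, N3, O8 and C2, with the formal charges gone. C2 now bears O8 and its hydrogen, and C4 bears N6 and the pyridine ring. O8-N3 drops to a single bond, and C2-C4 drops to a double bond. Barriers from the separated molecules, in electronic energy, in the gas phase, on geometries optimised at B3LYP-D3(BJ)/def2-SVP. 32.7 kcal/mol at M06-2X/def2-TZVP, 29.6 kcal/mol at ωB97M-V/def2-TZVP: this step's barrier moves by -3.1 kcal/mol between the two. The moves of 119 steps computed alike in its class have the median -3.2 kcal/mol; eight of ten are found in the span from -3.5 kcal/mol to -3.0 kcal/mol: this step lies inside that span. For a next step computed alike expect the barrier at ωB97M-V/def2-TZVP within 0.3 kcal/mol of its barrier at M06-2X/def2-TZVP plus the class's median: among the steps counted the allowance covered eight of ten or more. The bare distance between this step's two barriers is 3.1 kcal/mol; the class's median added gives a sum of 29.5 kcal/mol, 0.1 kcal/mol away: within the allowance. This step belongs to the 119 steps counted.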